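`CC(=O)N[c:5]1o[cH:8][cH:4][cH:9]1.FC[CH:2]=[O:3]`

Four furans meet one aldehyde here, and the first thing to read off is what sits on the atoms that will react. The aldehyde is `[O:3]=[CH:2]CF`: its carbonyl carbon C2 bears a hydrogen and a fluoromethyl group, and its oxygen O3 is bonded to C2 alone. The furan carries one group, on C5, a ring carbon bonded directly to the ring oxygen. The other ring carbon next to that oxygen, C8, bears a hydrogen. In the acetamido member the reaction as drawn is `CC(=O)N[c:5]1o[cH:8][cH:4][cH:9]1.FC[CH:2]=[O:3]>>CC(=O)N[C@@:5]12O[C@@H:8]([CH:4]=[CH:9]1)[C@@H:2](CF)[O:3]2`.

What differs from member to member? The group on C5, and with it the atom that ties the group to the ring. The furan of the acetamido member, `CC(=O)N[c:5]1[cH:9][cH:4][cH:8]o1`, joins C5 to a nitrogen that also bears a hydrogen and a carbonyl carbon. The furan of the methoxy member, `CO[c:5]1[cH:9][cH:4][cH:8]o1`, joins C5 to an oxygen. In the methylthio member, `CS[c:5]1[cH:9][cH:4][cH:8]o1`, that atom is a sulfur, and in the ethyl member, `CC[c:5]1[cH:9][cH:4][cH:8]o1`, it is a methylene carbon. Three members thus place an atom with lone pairs directly on a reacting carbon, and the ethyl member places none there. C8, C2 and O3 have the same neighbours in all four.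

Which bonds change? In every member two bonds form, C8-C2 and C5-O3, and the reacting atoms make a ring of six atoms at the transition state. As drawn, C8-C4 drops to a single bond, C9-C5 drops to a single bond, C2-O3 drops to a single bond, and C4-C9 rises to a double bond. The product of the acetamido member is `CC(=O)N[C@:5]12[CH:9]=[CH:4][C@H:8](O1)[C@@H:2](CF)[O:3]2`, a bridged system in which C5 carries two oxygens besides its group.

How should the group on C5 bear on the barrier? The forecaster reasoned that the group would control the barrier through how well it would stabilize positive charge on that carbon. The forecaster expected that the acetamido group would give the lowest barrier because its nitrogen lone pair would donate into C5 and its amide hydrogen would pull O3 in. The forecaster reasoned that the methoxy group would come next because it would be a strong lone-pair donor. The forecaster thought that the methylthio group would come third because its sulfur lone pair would overlap less well with the carbon framework. The forecaster judged that the ethyl group would have the highest barrier because it would offer no lone pair.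

How high are the barriers? The setting, unless another is named: electronic energy, ωB97M-V/def2-TZVP//B3LYP-D3(BJ)/def2-SVP, the gas phase, with a barrier measured from the separated molecules. As to the four climbs, the blind forecast that the barriers would rise in the order the acetamido member, the methoxy member, the methylthio member and the ethyl member does not hold: in rising order of the barrier in electronic energy above the separated molecules at ωB97M-V/def2-TZVP//B3LYP-D3(BJ)/def2-SVP in the gas phase: the methoxy member, 10.9 kcal/mol; the acetamido member, 14.1 kcal/mol; the methylthio member, 16.7 kcal/mol, and the ethyl member, 17.7 kcal/mol, about the same. Across the series the calculation gives a range of 6.8 kcal/mol between the lowest and the highest value of the barrier in electronic energy above the separated molecules at ωB97M-V/def2-TZVP//B3LYP-D3(BJ)/def2-SVP in the gas phase in the series.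

What changes along with these numbers? Take the reaction energies first. In the calculation, in rising order of the reaction energy in electronic energy between the separate, relaxed molecules of the two sides at ωB97M-V/def2-TZVP//B3LYP-D3(BJ)/def2-SVP in the gas phase: the methoxy member, -8.4 kcal/mol; the acetamido member, -4.2 kcal/mol, and the ethyl member, -3.3 kcal/mol, about the same; the methylthio member, -1.6 kcal/mol. Does the reaction energy go along with the barrier here? Among the four members, in every pair that differs in both, the lower barrier in electronic energy above the separated molecules at ωB97M-V/def2-TZVP//B3LYP-D3(BJ)/def2-SVP in the gas phase goes with the lower reaction energy between the separate, relaxed molecules of the two sides; in one further pair the barrier differs though the reaction energy does not.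

Next come the transition states themselves. The charges are IAO charges and the bond orders are of Wiberg's kind, in the IAO basis, at B3LYP-D3(BJ)/def2-SVP. Along the path, the transition state is central in all four members. Which of the two forming bonds has come further? C8-C2 is further along than C5-O3 at the transition state of the acetamido member, and at the transition state of the ethyl member, C8-C2 is further along than C5-O3. Likewise, C8-C2 is further along than C5-O3 at the transition state of the methoxy member, and at the transition state of the methylthio member, C5-O3 is less advanced than C8-C2.

How evenly do the two bonds change? The calculation assigns a synchronicity of 0.63 at the transition state of the acetamido member and a synchronicity of 0.74 at the transition state of the ethyl member. Beside these stand a synchronicity of 0.59 at the transition state of the methoxy member and a synchronicity of 0.66 at the transition state of the methylthio member.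

How long is the C5-O3 contact at this point? In the optimised structures, in rising order of the length of C5-O3 at the transition state: the ethyl member, 2.04 Å; the acetamido member, 2.10 Å, and the methylthio member, 2.10 Å, about the same; the methoxy member, 2.16 Å. Does the C5-O3 distance go along with the barrier? Among the four members, in every pair that differs in both, the lower barrier in electronic energy above the separated molecules at ωB97M-V/def2-TZVP//B3LYP-D3(BJ)/def2-SVP in the gas phase goes with the longer C5-O3 distance at the transition state; in one further pair the barrier differs though that distance does not.

Now the charges at the transition state. Among the computed values for the aldehyde oxygen, in rising order of the charge on O3 at the transition state: the methoxy member, -0.57 e, and the acetamido member, -0.55 e, and the methylthio member, -0.55 e, about the same; the ethyl member, -0.51 e. At the ring carbon that receives this oxygen, in rising order of the charge on C5 at the transition state: the methylthio member, 0.18 e; the ethyl member, 0.33 e; the acetamido member, 0.40 e; the methoxy member, 0.49 e. Does the charge on C5 go along with the barrier? Among the four members, in every pair that differs in both, the lower barrier in electronic energy above the separated molecules at ωB97M-V/def2-TZVP//B3LYP-D3(BJ)/def2-SVP in the gas phase goes with the more positive charge on C5 at the transition state.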